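`C[C:1](=O)[O:6]/[C:2](C)=[C:8](/C(F)(F)F)[C:3](C(F)(F)F)=[O:4]`

Which bonds change, and between which atoms, in the step below, and what barrier does the calculation find for it?

An acetyl group sits on O6, a methyl group on C2, a trifluoromethyl group on C8, and a trifluoromethyl group on C3, which also carries O4, in the reaction as drawn: `C[C:1](=O)[O:6]/[C:2](C)=[C:8](/C(F)(F)F)[C:3](C(F)(F)F)=[O:4]>>C[C:1](=O)[O:4]/[C:3](C(F)(F)F)=[C:8](/C(F)(F)F)[C:2](C)=[O:6]`.

The step drawn here, read from left to right, is a 1,5-shift of an acyl group between the two oxygens of an enol ester of a 1,3-dicarbonyl compound.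

In the reactant, C1 is the carbonyl carbon of the acetyl group. It bears a methyl group, a carbonyl oxygen without a label, and O6. O6 links C1 to C2, and C2 stands in a double bond to C8. C8 is also bonded to C3, and C3 is the carbonyl carbon of a trifluoroacetyl group, with O4 as its carbonyl oxygen. The reactant is thus an acetate ester at one end of a chain of five atoms, O6, C2, C8, C3 and O4, and a ketone at the other end.

One bond forms and one breaks: O4-C1 forms and O6-C1 breaks. The four bonds of the chain each change order as drawn. C2-O6 rises to a double bond and C8-C2 drops to a single bond. C3-C8 rises to a double bond and O4-C3 drops to a single bond. The double bond from C1 to its unlabelled oxygen is drawn alike on both sides, and no methyl or trifluoromethyl group has a bond among those that change.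

The product, `C[C:1](=O)[O:4]/[C:3](=[C:8](\[C:2](C)=[O:6])C(F)(F)F)C(F)(F)F`, is an isomer of the reactant. Its acetyl group stands on O4, C3 now bears the new double bond to C8, and C2 is now a ketone carbon with O6 as its carbonyl oxygen.

Barriers from the reactant at its lowest located minimum, in electronic energy, in the gas phase, on geometries optimised at B3LYP-D3(BJ)/def2-SVP.

From B3LYP-D3(BJ)/def2-SVP to B3LYP-D3(BJ)/def2-TZVP this step's barrier goes from 11.4 kcal/mol to 11.6 kcal/mol: by +0.2 kcal/mol.

For that change the class's median is -0.1 kcal/mol over 160 steps computed alike; eight of ten lie between -0.5 kcal/mol and +0.7 kcal/mol; this step lies inside that span.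

Between B3LYP-D3(BJ)/def2-SVP and B3LYP-D3(BJ)/def2-TZVP the class's median move is small, -0.1 kcal/mol: on a next step of this class computed alike it is the allowance that counts: 0.8 kcal/mol around the barrier at B3LYP-D3(BJ)/def2-SVP with the median added, as in eight of ten or more of these steps.

Tried on this step: 11.3 kcal/mol expected, 11.6 kcal/mol found at B3LYP-D3(BJ)/def2-TZVP: off by 0.3 kcal/mol, inside the allowance.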